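`CC[S@@+:7]([CH2:4][CH3:5])[CH-:9]C(C)(C)C`

As drawn, the positively charged sulfur S7 carries an ethyl group made up of C4 and C5, and directly bonded to S7 stands C9, the negatively charged carbon, which bears a tert-butyl group. The reaction as drawn is `CC[S@@+:7]([CH2:4][CH3:5])[CH-:9]C(C)(C)C>>[CH2:5]=[CH2:4].CC[S:7][CH2:9]C(C)(C)C`. The step drawn here, read from left to right, is an alpha',beta elimination of a free sulfonium ylide over five centres, the ylide carbon taking the beta hydrogen, giving an alkene and a sulfide. The left side holds a single molecule, `CC[S+:7]([CH-:9]C(C)(C)C)[CH2:4][CH3:5]`, with its two opposite formal charges on the neighbouring atoms S7 and C9. The right side holds two neutral molecules: ethene, `[CH2:5]=[CH2:4]`, whose two carbons are C4 and C5, and the sulfide `CC[S:7][CH2:9]C(C)(C)C`, which contains S7 and C9. In the drawing, C5 is a methyl carbon and H5 is one of its three hydrogens, while C4 is the methylene carbon attached to S7. The five centres of the step are H5, C5, C4, S7 and C9. C9-H5 is the new bond on the product side, and C9 is a methylene carbon there. Two bonds break: C5-H5 and C4-S7. In the same step, C4-C5 rises to a double bond, the one that ethene carries. On the product side, S7 is a neutral sulfide sulfur and C9 a neutral carbon. The geometries, the harmonic frequencies and the energies all come from one level, B3LYP-D3(BJ)/def2-SVP in the gas phase; in this class one molecule becomes two; both reaction energies are taken between the separate, relaxed molecules of the two sides, the reactant side's energy being taken off the product side's; free energies are for ideal gases at 298.15 K, each species at 1 atm. This step's reaction energy: -29.6 kcal/mol in electronic energy, -40.6 kcal/mol in free energy; the correction is -11.0 kcal/mol. -10.1 kcal/mol is the entropy term by itself: splitting one molecule into two trades vibration for translation and rotation; zero-point energy and thermal enthalpy make up the other -0.9 kcal/mol of the correction. Across all classes, over 8,144 computed steps in which one molecule becomes two (none larger than 24 non-hydrogen atoms), around a median of -15.1 kcal/mol, four in five of the corrections lie from -17.1 kcal/mol to -13.3 kcal/mol; for a step whose class is not counted, that gives: electronic reaction energy less 15.1 kcal/mol, margin 2.0 kcal/mol. The margin is too narrow for some kinds of splitting, though, which take off about 18 kcal/mol. Set apart as this class, 50 counted steps show a median correction of -12.9 kcal/mol, with -13.6 kcal/mol to -11.8 kcal/mol for four in five; this step lies over that range. For a further step of the class: take 12.9 kcal/mol off its electronic reaction energy to obtain the one in free energy; margin 1.1 kcal/mol, that range's farthest reach from its median; such a margin covers the correction alone and says nothing of how accurate either reaction energy is. Worked on this step, the rule by the count of molecules gives -44.7 kcal/mol; computed: -40.6 kcal/mol; 4.1 kcal/mol apart, outside the count's margin of 2.0 kcal/mol. By the class's rule the estimate is -29.6 kcal/mol less 12.9 kcal/mol, or -42.5 kcal/mol: a gap of 1.9 kcal/mol to the computed -40.6 kcal/mol, outside that rule's margin of 1.1 kcal/mol; here the class's rule comes nearer.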